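What could the forecaster see, and what could it not? Only the drawn structures stood before it, along with the bonds that change. The numbers of the calculation stayed out of its sight.

The step as drawn runs `CC[N+:2](=[CH2:6])[O-:1].CO[CH:5]=[CH2:3]>>CC[N:2]1[CH2:6][C@H:5](OC)[CH2:3][O:1]1`. As drawn, from left to right, this step is a 1,3-dipolar cycloaddition of a nitrone to an alkene. Partner A is `[CH2:6]=[N+:2]([O-:1])CC`, which bears O1, N2 and C6, and partner B is `[CH2:3]=[CH:5]OC`, which bears C3 and C5. In partner A, C6 is double-bonded to N2, and N2 carries the ethyl group and the formally negative O1. In partner B, C5 carries the methoxy group and is double-bonded to the methylene end C3. Two bonds form, C6-C5 and O1-C3, and the product is a ring of five atoms, in the order N2, C6, C5, C3, O1. C6-N2 and C5-C3 each drop to a single bond.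

What has to be known? Three things: how long the two new bonds are at the transition state, how high the barrier stands, and how far along the path that point lies.

The forecaster reasoned that the methoxy oxygen would push density onto C3. It expected C3 to act as the nucleophilic end and C5 to be relatively electron poor. It thought that O1 would engage C3 and that the methoxy group would buffer the deficiency at C5. The forecaster concluded that this should delay the closure of C6-C5. O1-C3 should be the shorter of the two forming bonds, and C6-C5 should be noticeably longer.

The forecaster reasoned that the polarisation of the partners would lower the cost of the approach. It also argued that the loss of two pi bonds would add to that cost. The forecaster judged that the forming bonds would still be long at the transition state. It inferred that the geometry would have reorganised only slightly, so the transition state should lie early.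

How long is the carbon-carbon contact at the saddle point? The optimised structure has C6-C5 at 2.07 Å at the transition state. The forecast of 2.35 Å for C6-C5 came out 0.28 Å too long.

And the contact at the oxygen end? The same structure has O1-C3 at 2.14 Å. The forecast of 2.05 Å for O1-C3 came out 0.09 Å too short, which counts as a hit. But the guess that O1-C3 would be the shorter of the two forming bonds does not hold: C6-C5 is the shorter.

What yardstick do these distances need? The path closes with C6-C5 at 1.54 Å at the product end of the path and O1-C3 at 1.43 Å.

Is this structure a true saddle point? It carries a single imaginary frequency of 469i cm-1. Which motion does that mode hold? C6-C5 makes up 65% of the stretching of the two forming bonds in the imaginary mode, and O1-C3 makes up 35% of the stretching of the two forming bonds in the imaginary mode. Does anything stop along the way? Along the path the bonds change in one stage.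

What does the crossing cost? Energies are given in electronic energy at ωB97M-V/def2-TZVP//B3LYP-D3(BJ)/def2-SVP in the gas phase and a barrier is counted from the complex of the two partners, unless something else is named. The calculation gives a barrier of 23.4 kcal/mol at ωB97M-V/def2-TZVP//B3LYP-D3(BJ)/def2-SVP in the gas phase, in electronic energy, above the complex of the two partners. The blind forecast of 13.5 kcal/mol for the barrier in electronic energy above the complex of the two partners at ωB97M-V/def2-TZVP//B3LYP-D3(BJ)/def2-SVP in the gas phase came out 9.9 kcal/mol too low.

What does the step return? The whole path comes with a -26.2 kcal/mol reaction energy at ωB97M-V/def2-TZVP//B3LYP-D3(BJ)/def2-SVP in the gas phase, in electronic energy, between the minima at the two ends of the path.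

Which pairing of frontier orbitals has the narrower gap? The gap from the HOMO of partner B to the LUMO of partner A at B3LYP-D3(BJ)/def2-SVP, 5.6 eV, is smaller than the gap from the HOMO of partner A to the LUMO of partner B at B3LYP-D3(BJ)/def2-SVP, 7.0 eV.

That leaves the third question: how far have the bonds come at the saddle point? The bond orders are of Wiberg's kind, in the IAO basis and the charges are IAO charges, at B3LYP-D3(BJ)/def2-SVP. The calculation finds a C6-C5 bond order of 0.44 at the transition state and an O1-C3 bond order of 0.36. Three further bonds carry a C6-N2 bond order of 1.33, a C5-C3 bond order of 1.47 and an N2-O1 bond order of 1.22. Measured along each bond's own change, C6-C5 stands at 46% of its change in bond order, and O1-C3 stands at 37% of its change in bond order. On average the two forming bonds stand at 41% of their change in bond order, and the structure has a synchronicity of 0.90 at the transition state. The blind forecast that the transition state would be early does not hold: this is a central transition state.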